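`CC(C)[C@H:5]([CH:6]=[CH2:8])[N+:3](C)(C)[O-:9]>>CC(C)/[CH:5]=[CH:6]/[CH2:8][O:9][N:3](C)C`

`C[N+:3](C)([C@@H:5](c1ccccc1)[CH:6]=[CH2:8])[O-:9]>>C[N:3](C)[O:9][CH2:8]/[CH:6]=[CH:5]/c1ccccc1`

As drawn, from left to right, either reaction is a [2,3]-Meisenheimer rearrangement of an allylic amine oxide.

Both reactions share one reacting framework. Each starting molecule has a nitrogen, N3, with a positive formal charge, bonded to two methyl groups, to an oxygen, O9, with a negative formal charge, and to a carbon, C5. C5 carries one hydrogen and a vinyl group, with C6 attached to C5 and C8 as the methylene end. In each reaction, C8-O9 forms and C5-N3 breaks. In the same step, C6-C5 rises to a double bond and C8-C6 drops to a single bond. The nitrogen-oxygen bond stays in place, and the two methyl groups remain on N3. The one group changed is the substituent on C5: an isopropyl group in the isopropyl member and a phenyl ring in the phenyl member. It therefore sits directly on a reacting atom, C5, one end of the breaking bond C5-N3. Each product is an uncharged open chain in which N3 carries the two methyl groups and O9, and O9 is bonded to C8. Its double bond, between C5 and C6, is drawn trans, and the isopropyl group or phenyl ring remains on C5.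

Both kinds of energy rest on the geometries computed at B3LYP-D3(BJ)/def2-SVP, and the harmonic frequencies are computed there too; the numbers compared are barriers at B3LYP-D3(BJ)/def2-SVP in the gas phase; a gap is called only where it is larger than 1.0 kcal/mol; both members' barriers are counted from the reactant at its lowest located minimum; a zero-point-corrected energy holds the electronic energy and the zero-point energy of the harmonic vibrations. The barriers in electronic energy are 10.8 kcal/mol for the isopropyl member and 6.0 kcal/mol for the phenyl member: the two lie 4.8 kcal/mol apart, and the phenyl member has the lower barrier. The isopropyl member's barrier stands at 9.5 kcal/mol and the phenyl member's at 5.1 kcal/mol in the zero-point-corrected energy: the two lie 4.4 kcal/mol apart, and the phenyl member has the lower barrier. The barriers move by -1.3 kcal/mol for the isopropyl member and by -0.9 kcal/mol for the phenyl member between electronic energy and the zero-point-corrected energy; with its sign, as the phenyl member's barrier less the isopropyl member's, the gap reads -4.8 kcal/mol and then -4.4 kcal/mol: a move of 0.4 kcal/mol. Over 128 counted pairs, made of 81 reactions of this class, a barrier's move has a median size of 1.6 kcal/mol, a gap's move one of 0.1 kcal/mol, and eight of ten gaps move by no more than 0.3 kcal/mol; of the 64 pairs with a called gap in electronic energy the order is the same in the zero-point-corrected energy for 62, the other way round for none and too close to call for 2; this pair is among those counted. Should a further pair of this class come up, the gap in the zero-point-corrected energy is usually found within 0.3 kcal/mol of the gap in electronic energy; a barrier by itself moves by 1.6 kcal/mol in the median, at least twice as far as a gap (0.1 kcal/mol); what is counted is what the change of the kind of energy does to a pair's gap, not the error of the harmonic treatment. Here the gap moves by 0.4 kcal/mol, which is beyond the allowance of 0.3 kcal/mol; the order of the two holds, with the phenyl member the lower in electronic energy as in the zero-point-corrected energy.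

How often such an estimate holds was counted on some computed cases of the class; for further cases it may hold less often.

B3LYP-D3(BJ)/def2-SVP puts the electronic barriers too low: on the same geometries ωB97M-V/def2-TZVP gives 20.1 kcal/mol for the isopropyl member and 15.5 kcal/mol for the phenyl member.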